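`CO[C:2]1=[CH:4][C:5](=O)[C@H:6]1c1ccco1`

Let's begin with what you can see on the drawing. The reactant holds a four-membered ring. Going round it, you meet C2, C4, C5 and C6. C2 carries a methoxy group and C4 a single hydrogen, and those two atoms share the ring's double bond. C5 is a carbonyl carbon, with its oxygen outside the ring. C6 carries one hydrogen and a furan ring, and it is drawn with a defined configuration. So C6 has the carbonyl carbon on one side and the methoxy-bearing carbon on the other. Here is the step as drawn, with the reacting atoms labelled: `CO[C:2]1=[CH:4][C:5](=O)[C@H:6]1c1ccco1>>CO/[C:2]([CH:4]=[C:5]=O)=[CH:6]/c1ccco1`.

The step drawn here, read from left to right, is an electrocyclic ring opening of a cyclobutenone to a vinylketene.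

Now compare the two sides, atom by atom. C5-C6 breaks, and the ring is gone. On the right, C5 has two double bonds, one to C4 and one to its oxygen. C5-C4 rises to a double bond. C2-C6 rises to a double bond. C4-C2 drops to a single bond. The methoxy group stays on C2 and the furan ring stays on C6, and no bond within either group changes as drawn.

Two conventions, then we walk the path. Unless something else is named, an energy here is an electronic energy at B3LYP-D3(BJ)/def2-SVP in the gas phase and a barrier is counted from the minimum at the reactant end of the path. Also, the bond orders are of Wiberg's kind, in the IAO basis.

Now follow the path from the reactant end. Keep your eye on C5-C6: 1% into the stretch of the path in which the bonds change, the electronic energy at B3LYP-D3(BJ)/def2-SVP in the gas phase stands at 8.8 kcal/mol above the minimum at the reactant end of the path; C5-C6 is 1.66 Å long (bond order 0.81).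

Where on the path is that bond midway through its change? C5-C6 has made half of its change by 47% of the stretch of the path in which the bonds change.

And where does the transition state lie? The transition state is reached at 58% of that stretch.

Is that transition state early or late, going by the bond change itself? Judged by how far the bond change has come at the transition state, 63% (under 40% early, over 60% late), the transition state is late; the per cent of the stretch says where it lies on the way, which is another measure.

How high is it? The path carries a 22.6 kcal/mol barrier in electronic energy above the minimum at the reactant end of the path at B3LYP-D3(BJ)/def2-SVP in the gas phase, and right beside it stands a 27.0 kcal/mol barrier in electronic energy above the minimum at the reactant end of the path at ωB97M-V/def2-TZVP//B3LYP-D3(BJ)/def2-SVP in the gas phase.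

The path has a single stage.

Now take a point beyond the transition state and look at C5-C6 once more: 78% into the stretch of the path in which the bonds change, the electronic energy at B3LYP-D3(BJ)/def2-SVP in the gas phase stands at 20.2 kcal/mol above the minimum at the reactant end of the path; C5-C6 is 2.38 Å long (bond order 0.19).

At 78% of that stretch the path is not yet at its end: the energy there lies 19.7 kcal/mol above the minimum at the product end of the path. The whole step carries a reaction energy that comes to 0.5 kcal/mol in electronic energy between the minima at the two ends of the path at B3LYP-D3(BJ)/def2-SVP in the gas phase.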